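The step is drawn as `C[C:1]#[N+:3][N-:4][C:2](c1ccc([N+](=O)[O-])cc1)=[O:7]>>C[c:1]1[n:3][n:4][c:2](-c2ccc([N+](=O)[O-])cc2)[o:7]1`. As drawn, from left to right, this step is a ring closure of an N-acyl nitrile imine to a 1,3,4-oxadiazole. A methyl group sits on C1, and the only other bond of C1 is the triple bond to N3. C2 bears a para-nitrophenyl group and the carbonyl oxygen O7, and its third neighbour is N4. The reacting atoms form an open chain that runs C1, N3, N4, C2, O7, with C1 and O7 at its two ends. N3 carries a formal positive charge and N4 a formal negative charge, and a single bond joins these two nitrogens. N4 has only N3 and C2 as neighbours and bears no hydrogen. The nitro group stands para to the ring carbon bonded to C2 and carries its own pair of formal charges, which stays in place on both sides of the drawing. No bond to the methyl group or to the aryl group changes. C1-O7 forms, between the carbonyl oxygen and the carbon that bears the methyl group; this is the one new bond, and no bond breaks. Three bonds change their drawn order. C1-N3 drops from a triple bond to a double bond. C2-O7 drops to a single bond. N4-C2 rises to a double bond. The product has a new five-membered ring with two adjacent nitrogens, in which O7 now bears two carbons, C1 and C2, and the formal charges on N3 and N4 are gone. Both barriers count from the reactant at its lowest located minimum, at B3LYP-D3(BJ)/def2-SVP in the gas phase, with geometries and harmonic frequencies of that level; in this class one molecule passes through the saddle point. The energy that vibrations keep at absolute zero, the zero-point energy, differs between starting point and saddle point: that difference is added. The barrier goes from 7.2 kcal/mol in electronic energy to 6.7 kcal/mol with zero-point energy: by -0.5 kcal/mol. Over 97 counted reactions of the class: a median of -0.4 kcal/mol, -0.5 kcal/mol to -0.3 kcal/mol for four in five. For a further reaction of the class: its electronic barrier less 0.4 kcal/mol, margin 0.1 kcal/mol: enough in at least four of five counted reactions. Here: 6.8 kcal/mol with the median correction, 6.7 kcal/mol by the calculation: 0.1 kcal/mol apart, inside the margin.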